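`CO[C:1]1=[CH:8][C@H:7](OC(F)(F)F)[C:3]1=O`

Bonds to make and break: no new connection between atoms appears here, and one bond goes. C3-C7 breaks. The other three bonds that change stay as connections and change their order in the same step: C3-C1 rises to a double bond, C8-C7 rises to a double bond, and C1-C8 drops to a single bond. The whole step, labels on: `CO[C:1]1=[CH:8][C@H:7](OC(F)(F)F)[C:3]1=O>>CO[C:1](/[CH:8]=[CH:7]/OC(F)(F)F)=[C:3]=O`.

The reactant, `COC1=C[C@H](OC(F)(F)F)C1=O`, is a four-membered all-carbon ring with one ketone and one ring double bond. Going round it with the labels, `CO[C:1]1=[CH:8][C@H:7](OC(F)(F)F)[C:3]1=O`: C1 carries the methoxy group through its oxygen and is double-bonded to C8. C8 has one hydrogen and is joined to C7. C7 has one hydrogen and the trifluoromethoxy group, again bound through oxygen, and is joined to C3. C3 is the carbonyl carbon, bonded to both C7 and C1. C7 is the one stereocentre of the reactant. Its four different partners are hydrogen, the trifluoromethoxy oxygen, C8 and C3. So each ring substituent stands on a carbon next to the carbonyl carbon, one on either side of it.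

The product, `COC(=C=O)/C=C/OC(F)(F)F`, labelled `CO[C:1](/[CH:8]=[CH:7]/OC(F)(F)F)=[C:3]=O`, is an open chain with no ring left. C3 keeps its oxygen and is now the central carbon of a cumulated unit running from C1 through C3 to that oxygen. C1 keeps the methoxy group and is the branch point, bound to the methoxy oxygen, C3 and C8. C8 keeps its hydrogen. C7 is the chain end, with its hydrogen and the trifluoromethoxy group, and is drawn with that group trans to C1 across the C8-C7 double bond. C7 is no stereocentre in the product. Same atoms on both sides: one isomer goes to the other.

As drawn, this reaction is an electrocyclic ring opening of a cyclobutenone to a vinylketene; a card of that class is counted over 35 such reactions that we have computed ourselves, each with a path that joins its two ends; all of them have a group bound through O, N, S or Se as their varied group, and have 12 to 16 non-hydrogen atoms in all. At ωB97M-V/def2-TZVP//B3LYP-D3(BJ)/def2-SVP in the gas phase, all energies are electronic; a barrier counts from the minimum at the reactant end of the path. On the card the middle eight tenths of the barriers run from 22.3 kcal/mol to 35.6 kcal/mol, around a median of 28.8 kcal/mol. With each member left out in turn, the median of the others misses its barrier by 4.4 kcal/mol on the mean and comes within two kcal/mol for 31% of them. Left out in its turn, this reaction is given 28.7 kcal/mol. The calculation gives a barrier of 31.1 kcal/mol. This barrier lies inside the span in which eight of ten of the card's barriers lie. The estimate is 2.4 kcal/mol too low; this miss is smaller than the card's mean error, 4.4 kcal/mol. At the saddle point, for C3-C7 eight of ten of the card's reactions have 2.11 Å to 2.20 Å, the card estimates 2.15 Å, and the calculation gives 2.21 Å. Judged by how far the bond changes have come, the transition state is late.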